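In `C[C:7](N[O:6][C:3](=O)O)=[O:5]>>C[C@:7]1([O:5][C:3](=O)O)N[O:6]1`, two groups flank one nitrogen: on one side the acetyl group, which holds C7 and its carbonyl oxygen O5, and on the other O6, which bears the carboxyl carbon C3. In this step two carbon-oxygen bonds form, a carbon-oxygen bond breaks and a carbon-oxygen double bond becomes a single bond; the steps of its class, steps that start from one molecule, taken from two public data sets and computed anew, all share this pattern of bonds between the same elements. For the class it counts which bonds change and which of them share an atom, nothing else in the molecule; no member has more than 10 non-hydrogen atoms. The reactant is an open chain with no ring. C7 bears the methyl group, the doubly bonded O5 and the nitrogen. The nitrogen carries one hydrogen and links C7 to O6. O6 has two neighbours, the nitrogen and C3, while C3 bears, besides O6, a doubly bonded oxygen and a hydroxyl group. Both sides of the step contain the same atoms, for one molecule rearranges. C3-O6 breaks, C3-O5 forms, C7-O6 forms, and C7-O5 drops to a single bond. At the saddle point, C7, O5, C3 and O6 form a ring of four atoms. The product contains a new three-membered ring made of C7, the nitrogen and O6. Its C7 is a stereocentre with four single bonds, to the methyl group, the nitrogen, O6 and O5, and O5 now bridges C7 and C3. Electronic energies in the gas phase, barriers from the minimum at the reactant end of the path; both levels on geometries from B3LYP-D3(BJ)/def2-SVP. -0.3 kcal/mol: by so much this step's barrier moves from B3LYP/def2-SVP, 75.3 kcal/mol, to B3LYP-D3(BJ)/def2-SVP, 75.0 kcal/mol. The 72 steps of its class computed alike show -0.2 kcal/mol in the median for that change, eight of ten between -0.8 kcal/mol and +0.4 kcal/mol: this step lies inside that span. In the median the class hardly moves, by -0.2 kcal/mol: what matters is the allowance; the barrier at B3LYP-D3(BJ)/def2-SVP of a next step computed alike is estimated by its barrier at B3LYP/def2-SVP with the class's median added, give or take 0.6 kcal/mol: it held in eight of ten or more of these steps. With nothing added this step's barriers at B3LYP/def2-SVP and at B3LYP-D3(BJ)/def2-SVP lie 0.3 kcal/mol apart; with the median added the sum reads 75.1 kcal/mol and misses by 0.1 kcal/mol: within the allowance. This step is itself among the 72 steps counted.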